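I read the drawing: `c1c([C@@H]2N([C:4]([O:1][C:8](C)([CH3:7])C)=[O:5])CCO[C@@]32OC[C@@H](c2ccccc2)CC3)cccc1>>C[C:8](C)=[CH2:7].[C:4](=[O:1])([OH:5])N1CCO[C@]2(OC[C@H](CC2)c2ccccc2)[C@@H]1c1ccccc1`. C8 carries three methyl groups, and one of them is C7, with H7 among its hydrogens. C8 also carries O1. O1 joins C8 to C4. C4 is a carbonyl carbon. It bears O5 as its doubly bonded oxygen and a ring nitrogen as its third neighbour. That nitrogen belongs to a six-membered ring, and the ring carbon next to it carries a phenyl group. This ring shares one carbon with a second six-membered ring, which holds another phenyl group. None of these ring atoms carries a label. I leave them aside.

In kind, the step is a loss of isobutene from a tert-butyl carbamate.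

Now I list the changes. One bond forms: O5-H7. Two bonds break: C8-O1 and C7-H7. That is not all of the bookkeeping. C8-C7 turns into a double bond. O1-C4 becomes double. C4-O5 turns into a single bond. So the two oxygens trade roles: in the reactant O5 is the carbonyl oxygen, and in the product O1 is. In the product the former H7 sits on O5.

Three things are open. How long is C8-O1 at the saddle point? Where does H7 stand between C7 and O5? How high is the climb?

I take the lengths now. The reactant has C8-O1 at 1.46 Å at the reactant end and C7-H7 at 1.09 Å in the path's first minimum. The saddle point shows lengths of 1.36 Å for O5-H7 and 2.12 Å for C8-O1 and 1.27 Å for C7-H7. The product has O5-H7 at 0.98 Å at the product end.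

Lengths alone leave me short of an answer, so I turn to bond orders, and the bond orders are Wiberg values, computed with GFN2-xTB. How far has each bond changed? For the two breaking bonds, the saddle point has a C8-O1 bond order of 0.25 at the saddle and a C7-H7 bond order of 0.53. On the forming side I find an O5-H7 bond order of 0.30. What about the two carbon-oxygen bonds at C4? There I find a C4-O5 bond order of 1.33 and an O1-C4 bond order of 1.40. And the new double bond of the alkene? The calculation assigns a C8-C7 bond order of 1.36.

That leaves the energy. Behind both energies and geometries stands OrbMol v2, a neural network potential. The potential aims to copy ωB97M-V/def2-TZVPD. A small network trained on like steps at the potential's target DFT level corrected the electronic energies. I fix the terms now: the measure is gas-phase free energy (1 atm, 298 K, low modes after Grimme), from the reactant-side minimum. How high is the climb? The step has an activation barrier of 37.3 kcal/mol. Where does the step finish? The computation finds a 7.9 kcal/mol reaction energy, from start to end of the path, the products lying together as one complex. The barrier is that of one starting conformer. The correction enters the electronic energy only, and the thermal terms are the potential's own.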